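The reactant `C=[C:9](C)[C:4](=[O:6])[N:2]=[C:5](N)N` is an acyl derivative of a guanidine unit. The carbonyl carbon C4 bears the oxygen O6, the nitrogen N2 and the isopropenyl carbon C9, which itself carries a methyl group and a terminal methylene end. N2 is drawn with a double bond to C5, and C5 bears two amino groups. In the product `C=[C:9](C)[C:5](N)(N)[N:2]=[C:4]=[O:6]` the isopropenyl group stands on C5, beside the two amino groups, while N2, C4 and O6 make up an isocyanate unit. With labels the step is `C=[C:9](C)[C:4](=[O:6])[N:2]=[C:5](N)N>>C=[C:9](C)[C:5](N)(N)[N:2]=[C:4]=[O:6]`. Read from the drawings, C4-C9 breaks and C5-C9 forms. C5-N2 drops to a single bond, and C4-N2 rises to a double bond. N2 stays bonded to C4 and to C5 on both sides of the arrow. At the transition state C9, C4, N2 and C5 form a four-membered ring, and the bond C4-O6 lies outside that ring.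

From the structures alone, the forecaster pictured C9 bridging the two carbons on either side of N2. The forecaster reasoned that such an arrangement would leave C9 poorly bonded to both partners at once, so that the barrier should be large. It thought that the emerging isocyanate unit would soften the cost, and that C5 should welcome the incoming carbon. The forecaster argued that a well stabilised isocyanate fragment would let the loosening of C4-C9 run ahead of the closing of C5-C9. It expected the new bond to be completed only beyond the top of the barrier. The forecaster judged that the saddle point would lie in the middle of the bond changes. No intermediate was expected, since the forecaster thought that the two amino groups on C5 would keep a partly formed species from settling.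

Two conventions are needed for what comes next. On the energies: unless something else is named, an energy here is an electronic energy at B3LYP-D3(BJ)/def2-SVP in the gas phase, and a barrier is counted from the minimum at the reactant end of the path. On the electronic descriptors: the charges are IAO charges and the bond orders are of Wiberg's kind, in the IAO basis.

The place to begin is the reactant end of the bond-changing stretch, with attention on the distance from C9 to each of its two carbon partners. In the calculation, 1% into the stretch of the path in which the bonds change, the electronic energy at B3LYP-D3(BJ)/def2-SVP in the gas phase stands at 36.3 kcal/mol above the minimum at the reactant end of the path; C5-C9 is 2.50 Å long (bond order 0.01), C4-C9 is 1.59 Å long (0.90).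

What to look at next is the top of the profile. The path passes over a barrier in electronic energy above the minimum at the reactant end of the path at B3LYP-D3(BJ)/def2-SVP in the gas phase that comes to 74.6 kcal/mol. A single-point refinement on the same geometries yields a barrier in electronic energy above the minimum at the reactant end of the path at ωB97M-V/def2-TZVP//B3LYP-D3(BJ)/def2-SVP in the gas phase that comes to 74.5 kcal/mol. Regarding the height, the blind forecast of 50.0 kcal/mol for the barrier in electronic energy above the minimum at the reactant end of the path at B3LYP-D3(BJ)/def2-SVP in the gas phase was 24.6 kcal/mol too low.

Where on the path does this maximum fall? The transition state lies at 56% of the stretch of the path in which the bonds change. As to its position, the blind forecast that the transition state would be central holds: judged by how far the bond changes have come, the transition state is central.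

The sequence of the two carbon-carbon bonds can be followed through their individual progress. C4-C9 reaches half of its change at 46% of the stretch of the path in which the bonds change. C5-C9 reaches half of its change at 62% of that stretch. The blind forecast that C4-C9 would change before C5-C9 along the path has the numbers leaning in its favour: they put C4-C9 ahead, though not by enough on every measure for a firm call.

The remaining matter is the number of stages between the two minima: the forecast that the path would run in one stage holds: the path runs in one stage.

The product end of the stretch again invites a look at C9 and its two partners, where 96% into the stretch of the path in which the bonds change, the electronic energy at B3LYP-D3(BJ)/def2-SVP in the gas phase stands at 50.0 kcal/mol above the minimum at the reactant end of the path; C5-C9 is 1.74 Å long (bond order 0.84), C4-C9 is 2.35 Å long (0.04).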